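The forecaster in this case saw the reaction as drawn, `n1n(cnc1C[N:7](Cc1nn(cn1)C)C(C)C)C.C[CH2:3][Br:2]>>n1c(C[N+:7]([CH2:3]C)(Cc2ncn(n2)C)C(C)C)nn(C)c1.[Br-:2]`, and was given the bonds that change, N7-C3 forming and C3-Br2 breaking; it saw no number of the calculation. The drawing shows a halide displacement at carbon by a tertiary amine. In the drawing, N7 carries an isopropyl group and two methylene arms. Each arm ends in a five-membered ring of two carbons and three nitrogens, one of them methylated. C3 carries a methyl group and Br2.

The forecaster pictured N7 attacking C3 from the rear and expelling bromide. It reasoned that separating charge would be costly with only the internal attraction of the ion pair to offset it. The forecaster argued that the isopropyl group and the two arms would hinder the approach of N7, and that the methyl group on C3 would hinder it further. It thought that the rings would draw density from N7 through their methylene links. The forecaster judged that contacts from the rings to the departing bromine would offer relief too slight to offset the hindrance. It reasoned that the methyl group on C3 and the hindered nitrogen would add to the barrier of an unhindered amine with a methyl halide. For the geometry, the forecaster expected C3-Br2 to be stretched well beyond its normal length. It reasoned that hindrance would keep N7-C3 long at the transition state, and it expected that bond to exceed its final length.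

Both energies and geometries were produced by a neural network potential named OrbMol v2. Here, counting starts at the two partners' complex, in gas-phase free energy (Grimme's treatment of low modes, 1 atm and 298 K), except where stated. The step comes out with a 30.1 kcal/mol barrier; the blind guess of 30.0 kcal/mol for the barrier proved 0.1 kcal/mol too low. The path was traced from a single initial conformer.

The next question concerns the structure of the saddle point itself. Charges and Wiberg bond orders were computed with GFN2-xTB. The calculation assigns an N7-C3 bond order of 0.35 at the saddle point and a C3-Br2 bond order of 0.50.

Bond lengths give the second description of the same structures. For the bond to nitrogen, the computation shows N7-C3 measuring 1.53 Å at the product end. Against that stands N7-C3 at 2.05 Å at the transition state; the forecast of 2.03 Å for N7-C3 came out 0.02 Å too short. The carbon-bromine bond shows C3-Br2 of length 1.97 Å at the reactant end. Next comes C3-Br2 at 2.58 Å in the transition structure; the forecast of 2.55 Å for C3-Br2 lay 0.03 Å too short. The potential stands in for ωB97M-V with def2-TZVPD.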